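What can be read off the drawing before any number is asked for? The reactant is `C[CH2:8][C:5](=O)[CH:1]=[C:4](N)N`. C5 is a carbonyl carbon: it carries the oxygen, the ethyl group through its methylene carbon C8, and the chain carbon C1. C1 bears one hydrogen and is drawn with a double bond to C4, and C4 carries two amino groups. The product is `C[CH2:8][C:4](N)(N)[CH:1]=[C:5]=O`. There the ethyl group sits on C4, beside both amino groups, and C1 is drawn with a double bond to C5, which keeps its oxygen. So C8-C4 forms and C8-C5 breaks. C5-C1 rises to a double bond, and C4-C1 drops to a single bond. At the transition state the reacting atoms C8, C5, C1 and C4 make a ring of four atoms.

What would one say with the drawings alone? The forecaster reasoned that a saturated migrating carbon has no lone pair and no pi system of its own to bridge the two ends, so that the shift should be costly. It reasoned that the amino groups push density toward the carbonyl oxygen, and that this stabilisation of the reactant would be given up on the way. The forecaster judged the product to be the poorer arrangement, so the saddle point should come late. It expected the cleavage of C8-C5 to run ahead of the closure of C8-C4. The forecaster argued that the stretch of the old bond must let C8 swing over, and that the new bond would tighten only as the skeleton settles. All of this was expected to be one continuous motion through one saddle point.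

Two conventions have to be fixed before anything is quoted. On energies, barriers are counted from the minimum at the reactant end of the path; unless something else is named they are given in electronic energy, in the gas phase, at B3LYP-D3(BJ)/def2-SVP. On bonding, bond orders are Wiberg bond orders in the IAO basis and charges are IAO charges.

Where does C8 stand near the start of the stretch, and what has been paid there? In the calculation, at 4% of the stretch of the path in which the bonds change the electronic energy at B3LYP-D3(BJ)/def2-SVP in the gas phase is 41.2 kcal/mol above the minimum at the reactant end of the path, with C8-C4 at 2.54 Å (bond order 0.01), C8-C5 at 1.72 Å (0.85).

How high is the top? The path passes over a barrier of 65.6 kcal/mol in electronic energy above the minimum at the reactant end of the path at B3LYP-D3(BJ)/def2-SVP in the gas phase. A single-point check on the same geometry yields a barrier of 68.3 kcal/mol in electronic energy above the minimum at the reactant end of the path at ωB97M-V/def2-TZVP//B3LYP-D3(BJ)/def2-SVP in the gas phase. Set against that first figure, the blind forecast of 62.0 kcal/mol for the barrier in electronic energy above the minimum at the reactant end of the path at B3LYP-D3(BJ)/def2-SVP in the gas phase was 3.6 kcal/mol too low.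

Where on the stretch does that top sit? The transition state lies at 50% of the stretch of the path in which the bonds change. On its character, the blind forecast that the transition state would be late does not hold: judged by how far the bond changes have come, the transition state is central.

What remains is to look at the two bonds of C8 near the product end. There, at 97% of the stretch of the path in which the bonds change the electronic energy at B3LYP-D3(BJ)/def2-SVP in the gas phase is 41.1 kcal/mol above the minimum at the reactant end of the path, with C8-C4 at 1.78 Å (bond order 0.86), C8-C5 at 2.50 Å (0.02).

Does the motion between those points fall into parts? The blind forecast that the path would run in one stage holds: along the path the bonds change in one stage.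

Now the sequence of the two bonds at C8. The forecast that C8-C5 would change before C8-C4 along the path stays open: the calculation does not settle it.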